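The step is drawn as `c1coc([C@H:2]2[CH:8]=[CH:5][CH2:7][N:3]=[N:6]2)n1>>c1coc(/[CH:2]=[CH:8]/[CH:5]=[CH2:7])n1.[N:6]#[N:3]`, and its two reacting carbons carry different groups: C2 bears one hydrogen and an oxazole ring, attached through the ring carbon that stands between the ring oxygen and the ring nitrogen, while C7 is a methylene carbon with two hydrogens.

The step drawn here, read from left to right, is a retro-Diels-Alder loss of dinitrogen from a 3,6-dihydropyridazine to a diene.

The left side holds one molecule, a six-membered ring of the atoms C2, C8, C5, C7, N3 and N6. Its two nitrogens, N3 and N6, are joined by a double bond, and its one carbon-carbon double bond lies between C8 and C5. The right side holds two molecules. One is an open chain of the four carbons C2, C8, C5 and C7, with the oxazole ring on C2 and a methylene end at C7. The other is dinitrogen, made of N3 and N6. C2 is a stereocentre on the left and a doubly bonded carbon on the right, where the double bond is drawn trans. C2-N6 breaks, and C7-N3 breaks. C2-C8 rises to a double bond, and C5-C7 rises to a double bond. C8-C5 drops to a single bond. N3-N6 is a triple bond on the product side.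

Each reaction energy is taken between the separate, relaxed molecules of the two sides; the geometries come from B3LYP-D3(BJ)/def2-SVP and stay the same at both levels; all energies are electronic energies in the gas phase. This step's reaction energy reads -39.8 kcal/mol at B3LYP-D3(BJ)/def2-SVP and -46.4 kcal/mol at B3LYP-D3(BJ)/def2-TZVP: the reaction energy shifts by -6.6 kcal/mol. In this class, with 345 steps counted, the shift has its median at -6.1 kcal/mol; -6.6 kcal/mol to -5.5 kcal/mol holds eight of ten; this step is among those counted and lies at the lower end of that span. As to a further step of the class, the class's rule gives its reaction energy at B3LYP-D3(BJ)/def2-TZVP as the one at B3LYP-D3(BJ)/def2-SVP less 6.1 kcal/mol, usually to within 0.6 kcal/mol, as far as that span reaches from the median; such a margin covers the move from one level to the other and says nothing of the error left at the second. On this step: -39.8 kcal/mol less 6.1 kcal/mol gives -45.9 kcal/mol, where B3LYP-D3(BJ)/def2-TZVP gives -46.4 kcal/mol; 0.5 kcal/mol apart, inside the margin.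

How often such an estimate holds was counted on some computed cases of the class; for further cases it may hold less often.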